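`N#CCC[N+:3]([B-:5](F)(F)[CH2:8][CH:7]=[CH2:1])=[CH2:4]`

Trust only what is drawn, to begin with. B5 carries two fluorine atoms and an allyl group, attached through C8; it holds the negative formal charge and is bonded to N3. N3 holds the positive formal charge, a chain that ends in the cyano group, and a double bond to the methylene carbon C4. C7 links C8 to the terminal carbon C1, and C1-C7 is the double bond of the allyl group. Written out, the step runs `N#CCC[N+:3]([B-:5](F)(F)[CH2:8][CH:7]=[CH2:1])=[CH2:4]>>N#CCC[N:3]([B:5](F)F)[CH2:4][CH2:1][CH:7]=[CH2:8]`.

Compare the two sides atom by atom. C1-C4 forms and C8-B5 breaks. C1-C7 drops to a single bond, C7-C8 rises to a double bond, and N3-C4 drops to a single bond. B5 keeps its two fluorine atoms, and the chain with the cyano group stays on N3. The step drawn here, read from left to right, is a transfer of the allyl group from boron to the imine carbon within the adduct of an allylborane with an imine, over a ring of six, giving an aminoborane. Check the ring by its labels: it runs through C1, C7, C8, B5, N3 and C4. The calculation has these atoms in a chair at the saddle point.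

A sceptic asks for the terms of every figure. The terms: the setting, unless another is named: electronic energy, B3LYP-D3(BJ)/def2-SVP, the gas phase, with a barrier measured from the minimum at the reactant end of the path. Likewise, bond orders are Wiberg bond orders in the IAO basis.

Now the atoms at the two changing bonds. How far apart do C1 and C4 stand near the start of the stretch, and what does C8-B5 measure there? Once 3% of the stretch of the path in which the bonds change lies behind, the electronic energy at B3LYP-D3(BJ)/def2-SVP in the gas phase has come to 1.2 kcal/mol above the minimum at the reactant end of the path; C1-C4 measures 2.67 Å (bond order 0.10), C8-B5 measures 1.67 Å (0.80).

C1 and C4 remain the atoms to watch. Where on the path does the transition state lie? The transition state is reached at 39% of the stretch of the path in which the bonds change. How far have the bond changes come there? Judged by how far the bond changes have come at the transition state, 35% on average (under 40% early, over 60% late), the transition state is early; the per cent of the stretch says where it lies on the way, which is another measure. Along the path the bonds change in one stage.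

How high is the climb to that saddle point? The calculation gives a barrier that comes to 4.9 kcal/mol above the minimum at the reactant end of the path, in electronic energy at B3LYP-D3(BJ)/def2-SVP in the gas phase. A second reckoning has a barrier that comes to 8.0 kcal/mol above the minimum at the reactant end of the path, in electronic energy at ωB97M-V/def2-TZVP//B3LYP-D3(BJ)/def2-SVP in the gas phase.

Return to C1 and B5. What do C1-C4 and C8-B5 measure further along the stretch? Once 74% of the stretch of the path in which the bonds change lies behind, the electronic energy at B3LYP-D3(BJ)/def2-SVP in the gas phase has come to 10.9 kcal/mol below the minimum at the reactant end of the path; C1-C4 measures 1.62 Å (bond order 0.91), C8-B5 measures 2.16 Å (0.21).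

Is that all? The point at 74% of that stretch is not the path's end: its energy stands 12.9 kcal/mol above the minimum at the product end of the path. For the whole step there is a reaction energy that comes to -23.8 kcal/mol between the minima at the two ends of the path, in electronic energy at B3LYP-D3(BJ)/def2-SVP in the gas phase.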